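`C[C:6]#[CH:5].c1coc(O[BH:3]Oc2ccco2)c1`

Three bonds are at stake in this step, C5-B3, C6-H3 and B3-H3, and you can read them off the reaction as drawn: `C[C:6]#[CH:5].c1coc(O[BH:3]Oc2ccco2)c1>>C/[CH:6]=[CH:5]/[B:3](Oc1ccco1)Oc1ccco1`. As drawn, from left to right, this step is a hydroboration of an alkyne by a free monomeric borane, boron and hydrogen adding to one side over four centres. What are the two molecules? On the left you have propyne, `[CH:5]#[C:6]C`, a chain of three carbons with a triple bond between C5 and C6. C5 is the terminal alkyne carbon and carries one hydrogen of its own; C6 is the inner alkyne carbon and carries the methyl group. The partner is `[BH:3](Oc1ccco1)Oc1ccco1`. What sits on its boron? B3 carries three atoms: the hydrogen H3 and two oxygens. Each of those oxygens links boron to a furan ring, a five-membered ring with one ring oxygen, and it is attached at the ring carbon next to that ring oxygen. Now, how do you connect the two molecules? The B3-H3 bond breaks. The C5-B3 bond forms at the terminal carbon, and the C6-H3 bond forms at the inner carbon. In the product, `C/[CH:6]=[CH:5]/[B:3](Oc1ccco1)Oc1ccco1`, you find C5 bearing boron and its own hydrogen, and C6 bearing the former H3 and the methyl group. C5-C6 is drawn double there, with the methyl group and boron on opposite sides of it. Barriers from the separated molecules, in electronic energy, in the gas phase, on geometries optimised at B3LYP-D3(BJ)/def2-SVP. This step's barrier is 22.7 kcal/mol at M06-2X/def2-TZVP and 20.9 kcal/mol at ωB97M-V/def2-TZVP: it moves by -1.8 kcal/mol. In its class 126 steps are computed alike, median move -0.7 kcal/mol; eight of ten moves range from -1.6 kcal/mol to -0.2 kcal/mol: this step lies under the lower end of that span. The median move of the class, -0.7 kcal/mol, falls short of the allowance in size, so the allowance weighs more; take the barrier at M06-2X/def2-TZVP of a next step computed alike and add the median of its class; the barrier at ωB97M-V/def2-TZVP should lie within 0.9 kcal/mol of that: for eight of ten or more of the counted steps the allowance was enough. Left as it stands, this step's 22.7 kcal/mol at M06-2X/def2-TZVP lies 1.8 kcal/mol from its barrier at ωB97M-V/def2-TZVP; once the median is added the distance is 1.1 kcal/mol (the sum: 22.0 kcal/mol): outside the allowance. This step is one of the 126 steps counted.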